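Question: in `C[C:7]1=[CH:3]CCC1=O.C[C:10](=[O:5])[O:2][OH:4]>>C[C@@:7]12C(=O)CC[C@@H:3]1[O:4]2.C[C:10]([OH:5])=[O:2]`, with C7-O4, C3-O4 and H4-O5 to be made and O4-H4 and O4-O2 to be broken, what barrier does the step carry?

The step drawn here, read from left to right, is an epoxidation of an alkene by a peracid (the Prilezhaev reaction).

The alkene, `C[C:7]1=[CH:3]CCC1=O`, is a cyclic ketone with a five-membered ring. The double bond C7-C3 lies in that ring, and C7 is bonded directly to the carbonyl carbon. C7 also bears a methyl group, so it carries no hydrogen. C3 bears one hydrogen and is bonded to a ring methylene group, and two methylene groups link C3 to the carbonyl carbon.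

The peracid, `C[C:10](=[O:5])[O:2][OH:4]`, is peracetic acid. C10 bears a methyl group, is doubly bonded to O5 and singly bonded to O2. O2 is bonded to O4, and O4 carries H4.

O4 is the oxygen that passes from the peracid to the alkene. O4-O2 breaks, and the new bonds C7-O4 and C3-O4 join O4 to both alkene carbons, while C7-C3 drops to a single bond. In the same step O4-H4 breaks and the former H4 is bound to O5 by the new bond H4-O5. At C10, C10-O5 drops to a single bond and O2-C10 rises to a double bond, so the two oxygens on C10 exchange their roles.

New in `C[C@:7]12[O:4][C@H:3]1CCC2=O` is a three-membered ring of C7, C3 and O4, an epoxide fused to the five-membered ring, with the methyl group on C7, the hydrogen on C3 and the ketone intact. The other product, `C[C:10](=[O:2])[OH:5]`, is acetic acid, with the former H4 on O5 and O2 as its carbonyl oxygen.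

B3LYP-D3(BJ)/def2-SVP for energies, geometries and harmonic frequencies alike, ideal gases at 298.15 K and 1 atm each; in this class two molecules meet at the saddle point, and barriers count from the separated molecules. From electronic to Gibbs free energy a barrier adds three changes: zero-point energy, thermal enthalpy, and entropy times minus the temperature. A correction of +11.2 kcal/mol leads from 12.5 kcal/mol in electronic energy to 23.7 kcal/mol in free energy. Two molecules become one unit at the saddle point, so free motion turns into vibration: the entropy term alone comes to +11.5 kcal/mol. 177 reactions of the class are counted: their median correction is +10.8 kcal/mol, and four of five run from +10.2 kcal/mol to +11.8 kcal/mol; here it lies inside that range. For a further reaction of the class: its electronic barrier plus 10.8 kcal/mol, margin 1.0 kcal/mol: enough in at least four of five counted reactions. 12.5 kcal/mol plus 10.8 kcal/mol makes 23.3 kcal/mol; computed: 23.7 kcal/mol; the gap, 0.4 kcal/mol, lies inside the margin.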